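A: One molecule stands at the start of both paths: `C[C:5]([CH3:1])([CH2:7]C1OCCO1)[N+:2](=[O:4])[O-:11]`. C5 carries two methyl groups, the nitro group through N2, and the methylene carbon C7. C7 is bonded to C5 and to a carbon of a five-membered ring with two oxygens, and C1, a methyl carbon, has C5 as its sole carbon neighbour.

B: Where does it fork?

A: At the hydrogen that O11 of the nitro group takes. C5 has two kinds of neighbouring carbon with hydrogens on them, the methylene carbon and the methyl carbons. The methylene hydrogen path removes H7 from C7: `C[C:5](C)([CH2:7]C1OCCO1)[N+:2](=[O:4])[O-:11]>>C[C:5](C)=[CH:7]C1OCCO1.[N:2](=[O:4])[OH:11]`. The methyl hydrogen path removes H1 from C1: `C[C:5](CC1OCCO1)([CH3:1])[N+:2](=[O:4])[O-:11]>>C[C:5](CC1OCCO1)=[CH2:1].[N:2](=[O:4])[OH:11]`.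

B: Which bonds does each one change, as drawn?

A: Each path makes one bond and breaks two. C5-N2 breaks on both. On the methylene hydrogen path H7-O11 forms and H7-C7 breaks; on the methyl hydrogen path H1-O11 forms and H1-C1 breaks. C7-C5 rises to a double bond in `C[C:5](C)=[CH:7]C1OCCO1`, and C1-C5 rises to a double bond in `C=C(C)CC1OCCO1`. Both paths also give `O=NO`.

B: So the nitrogen end is common and the carbon end differs. Then the questions are these. What do the changing bonds look like at each transition state? How high is each barrier? Can the calculation separate the two paths? How does C5-N2 stand beside the hydrogen transfer? And what of the two alkenes that result?

A: Begin with the methylene hydrogen path. By bond order is meant the Wiberg bond order in the IAO basis, at B3LYP-D3(BJ)/def2-SVP. For the hydrogen in transit, H7-O11 has covered 55% of the way to its product bond order at the transition state of the methylene hydrogen path, and H7-C7 has covered 54% of the way to its product bond order.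

B: And on the methyl hydrogen path, where H1 moves from C1 to O11?

A: There H1-O11 has covered 57% of the way to its product bond order at the transition state of the methyl hydrogen path, and H1-C1 has covered 56% of the way to its product bond order.

B: Now the energies. How high is each barrier?

A: The level is ωB97M-V/def2-TZVP//B3LYP-D3(BJ)/def2-SVP in the gas phase, the energies are given in electronic energy and a barrier is counted from the reactant at its lowest located minimum, unless something else is named. On that footing, the barrier in electronic energy above the reactant at its lowest located minimum at ωB97M-V/def2-TZVP//B3LYP-D3(BJ)/def2-SVP in the gas phase on the methyl hydrogen path, 46.3 kcal/mol, and that on the methylene hydrogen path, 46.3 kcal/mol, are about the same.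

B: How wide is the gap between them?

A: The barrier in electronic energy above the reactant at its lowest located minimum at ωB97M-V/def2-TZVP//B3LYP-D3(BJ)/def2-SVP in the gas phase of the methylene hydrogen path and that of the methyl hydrogen path lie 0.0 kcal/mol apart, which counts as about the same.

B: Can a winner be named, then?

A: The methyl hydrogen path and the methylene hydrogen path lie too close to name a winner.

B: Then look inside the transition states. Do the paths differ in how much of their bond change has happened, taken over the three bonds?

A: The two paths are about the same in the mean share of their change in bond order that the three forming and breaking bonds have made, the share of its change in bond order that C5-N2 has made and the synchronicity, all at the transition state.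

B: Within each path, how does C5-N2 stand beside the two bonds to the moving hydrogen?

A: Take H7 again. C5-N2 is further along than H7-O11 at the transition state of the methylene hydrogen path, and at the transition state of the methylene hydrogen path, H7-C7 is less advanced than C5-N2.

B: And H1?

A: At the transition state of the methyl hydrogen path, H1-O11 and H1-C1 are about equally far along. C5-N2 is further along than H1-C1 at the transition state of the methyl hydrogen path.

B: Where do the transition states stand along their paths?

A: The transition state is late in both paths.

B: The products differ as well. The double bond of `CC(C)=CC1OCCO1` carries three carbon groups, while that of `C=C(C)CC1OCCO1` carries two and ends in a methylene group. How do the two reactions compare in energy?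

A: The reaction energy in electronic energy between the separate, relaxed molecules of the two sides at ωB97M-V/def2-TZVP//B3LYP-D3(BJ)/def2-SVP in the gas phase on the methyl hydrogen path, 23.4 kcal/mol, and that on the methylene hydrogen path, 24.1 kcal/mol, are about the same.

B: And the barriers at the level of the geometries?

A: The barrier in electronic energy above the reactant at its lowest located minimum at B3LYP-D3(BJ)/def2-SVP in the gas phase on the methyl hydrogen path, 43.3 kcal/mol, and that on the methylene hydrogen path, 43.0 kcal/mol, are about the same.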